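Take the reaction as drawn, and look at what sits on the atoms that react: `FC(F)(F)[C:8](CCCC/[CH:5]=[CH:7]/[CH:6]=[CH2:4])=[CH2:3]>>FC(F)(F)[C@@:8]12CCCC[C@H:5]1[CH:7]=[CH:6][CH2:4][CH2:3]2`. What does C8 carry? It carries the trifluoromethyl group and a chain of four methylene groups, and its double bond goes to C3. And C3? It is a methylene end, with two hydrogens and no substituent. At the other end of the chain stands C5, which carries the chain and one hydrogen. C5 is double-bonded to C7, C7 is singly bonded to C6, and C6 is double-bonded to C4, a second methylene end. C7 and C6 carry one hydrogen each, and no other group sits on them. You are looking at one open-chain molecule, then, with its two reacting units linked by those four methylene groups.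

The step drawn here, read from left to right, is an intramolecular Diels-Alder reaction.

Which atoms meet? The four carbons C5, C7, C6 and C4 make up the diene, and C3 and C8 make up the alkene. Two bonds form. C4-C3 forms between the two methylene ends, and C5-C8 forms between the two carbons that carry the chain. Does anything break? No bond is lost outright, but the bonds of the diene and the alkene change in the same step: C4-C6 drops to a single bond, C7-C5 drops to a single bond, C3-C8 drops to a single bond, and C6-C7 rises to a double bond.

What do you hold in the product? Walk round the atoms: C8, C3, C4, C6, C7, C5 and back to C8 make a six-membered ring, and its one double bond is C6-C7. The chain closes a second ring, made of C5, C8 and the four methylene groups, and that ring is six-membered too. The two rings share the new C5-C8 bond. C8 now has four carbon neighbours, one of them the carbon of the trifluoromethyl group. C5 keeps its hydrogen and has three carbon neighbours.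

How far a bond has come means the share that it has made of its change in Wiberg bond order between the path's two ends; energies are electronic, at B3LYP-D3(BJ)/def2-SVP, in the gas phase, counted from the minimum at the reactant end of the path.

The barrier comes to 17.9 kcal/mol, the reaction energy to -34.0 kcal/mol.

The saddle point in numbers: C4-C3 2.18 Å (bond order 0.40) and C5-C8 2.38 Å (bond order 0.28).

On the mean the two forming bonds have come 34% of their way at the saddle point; the 166 steps of its class computed alike show a median of 35%, eight of ten between 33% and 38%: this step lies at the lower edge of that span, within a point of its end.

Cut in two at their median reaction energy, -36.3 kcal/mol, these steps part so: the more downhill half has its saddle points at a median of 34%, the other half at 37%: in this class the bonds have come less far at the saddle points of the more downhill steps; this step is of the less downhill half.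

Three classes, computed alike and ordered by their median reaction energies, each with that median and, behind it, the median of how far the bonds have come at its saddle points: this step's class, 166 steps: -36.3 kcal/mol, 35%; a [2+2] cycloaddition of a ketene with a carbonyl compound to a beta-lactone, 342 steps: -30.7 kcal/mol, 34%; a 1,5-shift of an acyl group between the two oxygens of an enol ester of a 1,3-dicarbonyl compound, 73 steps: +0.3 kcal/mol, 50%.

Eight of ten or more of the steps of this step's class keep within 3 points of its median; allow for as much on a next step of the class; less far the more downhill that next step is.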